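I start with what is drawn. The diene is `[CH2:9]=[CH:7][CH:1]=[CH2:8]`: four carbons in a chain, with C9 and C8 as the methylene ends and C7 and C1 inside. Nothing but hydrogen sits on any of them. The other molecule is `CS(=O)(=O)[C:5](C)=[CH2:4]`. Its double bond is C4-C5. C4 is a plain methylene end. C5 carries two groups, a methyl group and a methylsulfonyl group, bonded through sulfur.

Now the product, `CS(=O)(=O)[C@@:5]1(C)[CH2:8][CH:1]=[CH:7][CH2:9][CH2:4]1`. It is a cyclohexene. I trace the bonds one by one. C9-C4 forms. C8-C5 forms. C9-C7 drops to a single bond, and C1-C8 drops to a single bond as well. C7-C1 rises to a double bond. C4-C5 drops to a single bond. C5 ends up with four carbon or sulfur neighbours, so it is a stereocentre in the product.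

At the saddle point the reacting atoms form a ring of six atoms, and the arrangement is endo. The saddle point and the minima on both sides were optimised at B3LYP-D3(BJ)/def2-SVP. Every other level here is a single point on those geometries.

What do I want to know? How high is the barrier at the geometries' own level? What does each of the other levels do to it, and by how much? I fix the convention before I touch an energy: the level is B3LYP-D3(BJ)/def2-SVP in the gas phase and the energies are given in electronic energy, unless something else is named; a barrier is counted from the separated molecules.

I take the shifts one level at a time. For the first of them, in electronic energy in the gas phase, the change from B3LYP-D3(BJ)/def2-SVP to M06-2X/6-31G(d)//B3LYP-D3(BJ)/def2-SVP raises the barrier, counted from the separated molecules, by 3.3 kcal/mol. Next level: in electronic energy in the gas phase, the change from B3LYP-D3(BJ)/def2-SVP to PBE0-D3(BJ)/def2-SVP//B3LYP-D3(BJ)/def2-SVP lowers the barrier, counted from the separated molecules, by 1.4 kcal/mol. Third level: in electronic energy in the gas phase, the change from B3LYP-D3(BJ)/def2-SVP to ωB97X-D/def2-SVP//B3LYP-D3(BJ)/def2-SVP raises the barrier, counted from the separated molecules, by 5.1 kcal/mol.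

Now the barriers themselves, in the same order of levels. The starting value is a barrier of 9.8 kcal/mol in electronic energy above the separated molecules at B3LYP-D3(BJ)/def2-SVP in the gas phase. The first single point yields a barrier of 13.1 kcal/mol in electronic energy above the separated molecules at M06-2X/6-31G(d)//B3LYP-D3(BJ)/def2-SVP in the gas phase. Then comes a barrier of 8.4 kcal/mol in electronic energy above the separated molecules at PBE0-D3(BJ)/def2-SVP//B3LYP-D3(BJ)/def2-SVP in the gas phase. The fourth entry is a barrier of 14.8 kcal/mol in electronic energy above the separated molecules at ωB97X-D/def2-SVP//B3LYP-D3(BJ)/def2-SVP in the gas phase.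

One question is left: what does the step release at each of these levels? At the geometries' own level I have a reaction energy in electronic energy between the separate, relaxed molecules of the two sides at B3LYP-D3(BJ)/def2-SVP in the gas phase that comes to -50.5 kcal/mol. The first single point has a reaction energy in electronic energy between the separate, relaxed molecules of the two sides at M06-2X/6-31G(d)//B3LYP-D3(BJ)/def2-SVP in the gas phase that comes to -54.7 kcal/mol. After it stands a reaction energy in electronic energy between the separate, relaxed molecules of the two sides at PBE0-D3(BJ)/def2-SVP//B3LYP-D3(BJ)/def2-SVP in the gas phase that comes to -60.5 kcal/mol. I close the set with a reaction energy in electronic energy between the separate, relaxed molecules of the two sides at ωB97X-D/def2-SVP//B3LYP-D3(BJ)/def2-SVP in the gas phase that comes to -57.3 kcal/mol. Outside that comparison, ωB97M-V/def2-TZVP, which benchmarks usually find more accurate, gives this step a barrier of 18.2 kcal/mol and a reaction energy of -48.9 kcal/mol on the same geometries.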